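If you trade the sulfur of a methylthio group on an alkyne for the oxygen of a methoxy group, what at the transition state goes with the barrier?

Start with the structures. The two partners are `C=C=O` and `CC#CSC`, and the reaction as drawn is `O=[C:2]=[CH2:6].CS[C:9]#[C:7]C>>CS[C:9]1=[C:7](C)[C:2](=O)[CH2:6]1`. Read the labels and you see what must happen: C6-C9 forms and C2-C7 forms. The product `CS[C:9]1=[C:7](C)[C:2](=O)[CH2:6]1` holds a four-membered ring. For the second member, put `C[C:7]#[C:9]OC` in place of the alkyne, and the product becomes `CO[C:9]1=[C:7](C)[C:2](=O)[CH2:6]1`. Where does the change sit? The methylthio or methoxy group stands on C9, an atom that gains a bond, and everything else stays as it was.

You now have three open questions. What happens to the barrier? How do the two new bonds stand at the transition state? Where does the charge sit?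

For the energies, barriers are counted from the complex of the two partners; unless something else is named they are given in electronic energy, in the gas phase, at ωB97M-V/def2-TZVP//B3LYP-D3(BJ)/def2-SVP. Going from the methylthio member to the methoxy member lowers the barrier in electronic energy above the complex of the two partners at ωB97M-V/def2-TZVP//B3LYP-D3(BJ)/def2-SVP in the gas phase by 4.2 kcal/mol, from 27.9 kcal/mol to 23.7 kcal/mol.

Now you look at each transition state. For what you read there, charges are IAO charges and bond orders are Wiberg bond orders in the IAO basis, at B3LYP-D3(BJ)/def2-SVP. The group stands on C9. The bond to ask about next is C6-C9, set against its partner C2-C7. Which of them has come further? At the transition state of the methylthio member, C2-C7 is further along than C6-C9. And with the methoxy group? C2-C7 is further along than C6-C9 at the transition state of the methoxy member. How far have the two bonds come on average? The mean share of their change in bond order that the two forming bonds have made at the transition state of the methylthio member, 51%, is larger than that at the transition state of the methoxy member, 43%. Where on the path does each saddle point stand? The transition state is central in both members. The two members are about the same in the charge on C2 and the synchronicity, all at the transition state.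

Where does each step end, once the ring is closed? The reaction energy in electronic energy between the minima at the two ends of the path at ωB97M-V/def2-TZVP//B3LYP-D3(BJ)/def2-SVP in the gas phase for the methoxy member, -48.9 kcal/mol, is lower than that for the methylthio member, -37.9 kcal/mol.

Now the charges. Begin at C9, the atom carrying the group: the charge on C9 at the transition state of the methylthio member, -0.17 e, is more negative than that at the transition state of the methoxy member, 0.26 e. Across the triple bond, on C7, the charge on C7 at the transition state of the methoxy member, -0.06 e, is more negative than that at the transition state of the methylthio member, 0.03 e. And at the methylene end, C6, the atom joining C9: the charge on C6 at the transition state of the methylthio member, -0.43 e, is more positive than that at the transition state of the methoxy member, -0.49 e.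

Does the charge on C6 go along with the barrier here?

In this pair the lower barrier in electronic energy above the complex of the two partners at ωB97M-V/def2-TZVP//B3LYP-D3(BJ)/def2-SVP in the gas phase goes with the more negative charge on C6 at the transition state.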